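`F[C:5]F.C1CC[C:8](=[CH2:9])C1`

Two bonds have to be made, C5-C9 and C5-C8, in `F[C:5]F.C1CC[C:8](=[CH2:9])C1>>F[C:5]1(F)[CH2:9][C:8]12CCCC2`. C9-C8 drops to a single bond, and every atom on the left turns up on the right. The step drawn here, read from left to right, is an addition of a singlet carbene to an alkene (cyclopropanation).

Let us go through the left side slowly, atom by atom, with the marker in hand. C5 carries its two fluorines and no other atom. The partner is `[CH2:9]=[C:8]1CCCC1`, and we read it from the labels. Its ring has five members. C8 is one of those ring atoms, bonded to two ring neighbours and doubly bonded to C9. C9 is a methylene end with its two hydrogens. The four ring carbons other than C8 take no part in the bonds we have to change.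

Now the right side. The product `F[C:5]1(F)[CH2:9][C:8]12CCCC2` holds a three-membered ring and a five-membered ring, and the two rings share one carbon atom. That shared atom is C8. C5 still carries both fluorines, and it is now bonded to C8 and to C9 as well. C9 keeps its two hydrogens. Both new bonds end on C5. The two lengths to watch are C5-C9 and C5-C8.

We need two conventions for the numbers. Unless something else is named, an energy here is an electronic energy at B3LYP-D3(BJ)/def2-SVP in the gas phase, and a barrier is counted from the complex of the two partners. Bond orders are Wiberg bond orders in the IAO basis.

Start with C5 and look along C5-C9 and C5-C8. 2% into the stretch of the path in which the bonds change, the electronic energy at B3LYP-D3(BJ)/def2-SVP in the gas phase stands at 0.7 kcal/mol above the complex of the two partners; C5-C9 is 2.54 Å long (bond order 0.13), C5-C8 is 2.90 Å long (0.09).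

Where does the transition state lie? The transition state comes at 36% of the stretch of the path in which the bonds change. How high does it stand? The climb comes out as a barrier in electronic energy above the complex of the two partners at B3LYP-D3(BJ)/def2-SVP in the gas phase that comes to 2.8 kcal/mol. Beside it stands a barrier in electronic energy above the complex of the two partners at ωB97M-V/def2-TZVP//B3LYP-D3(BJ)/def2-SVP in the gas phase that comes to 7.6 kcal/mol. How far have the two forming bonds changed at that point? The two forming bonds have made 35% of their change in bond order at the transition state, on average: by that measure (under 40% early, over 60% late) it is early; where it lies on the way, in per cent of the stretch, is another measure. Along the path the bonds change in one stage.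

Back to C5-C9 and C5-C8. 76% into the stretch of the path in which the bonds change, the electronic energy at B3LYP-D3(BJ)/def2-SVP in the gas phase stands at 6.6 kcal/mol below the complex of the two partners; C5-C9 is 1.50 Å long (bond order 0.97), C5-C8 is 2.10 Å long (0.66). The point at 76% of that stretch is not the path's end: its energy stands 43.4 kcal/mol above the minimum at the product end of the path. For the whole step we have a -50.0 kcal/mol reaction energy in electronic energy between the minima at the two ends of the path at B3LYP-D3(BJ)/def2-SVP in the gas phase.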